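`C[SiH:8](C)[CH2:2][C:6](c1cc(F)cc(F)c1)=[O:4]>>C[SiH:8](C)[O:4][C:6](c1cc(F)cc(F)c1)=[CH2:2]`

`C[SiH:8](C)[CH2:2][C:6](c1c(F)c(F)c(F)c(F)c1F)=[O:4]>>C[SiH:8](C)[O:4][C:6](c1c(F)c(F)c(F)c(F)c1F)=[CH2:2]`

The pair shown is made of two reactions of a single class: each time, from left to right as drawn, a 1,3-shift of a silyl group from carbon to oxygen.

The single change between the two structures of the pair is the aryl ring on C6: the 3,5-difluorophenyl member carries a 3,5-difluorophenyl group there, and the pentafluorophenyl member carries a pentafluorophenyl group. The three ring hydrogens of the 3,5-difluorophenyl group, at the two ortho positions and the para position, are fluorine atoms in the pentafluorophenyl group. On the left-hand side of each reaction stands a ketone: C6 is the carbonyl carbon, doubly bonded to O4, and its other neighbours are the aryl ring and the methylene carbon C2, which bears the dimethylsilyl group through Si8. On the right-hand side stands a silyl enol ether: C2 is a methylene end doubly bonded to C6, and O4 links C6 to Si8. In both members, Si8-O4 forms and Si8-C2 breaks. C2-C6 rises to a double bond, and C6-O4 drops to a single bond. On both sides the ring is attached directly to C6, an atom whose bonds change, and that ring bond is itself absent from the bonds that change. The ring positions that differ between the members lie further off: one ring carbon away from the attachment point at the ortho positions, and at the opposite end of the ring at the para position.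

Reaction energies are ranked with their signs, the more negative being the lower, and not ranked at 1.0 kcal/mol or less apart; structures are not part of the comparison: reactants and products are those optimised at B3LYP-D3(BJ)/def2-SVP for both levels; neither the kind of energy nor the medium changes: each number is an electronic reaction energy in the gas phase; a reaction energy is, for both members, the difference between the reactant and the product, each at its lowest located minimum, left-hand side subtracted from right-hand side.

The 3,5-difluorophenyl member has a reaction energy of -7.3 kcal/mol at B3LYP-D3(BJ)/def2-SVP, the pentafluorophenyl member one of -8.5 kcal/mol; the pentafluorophenyl member's reaction energy is the lower of the two, by 1.2 kcal/mol.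

The 3,5-difluorophenyl member's reaction energy at ωB97M-V/def2-TZVP amounts to -9.2 kcal/mol, the pentafluorophenyl member's to -10.3 kcal/mol: a difference of 1.1 kcal/mol, and the pentafluorophenyl member lies lower.

The difference, the pentafluorophenyl member's reaction energy less the 3,5-difluorophenyl member's, is itself a reaction energy: that of a formal exchange, the pentafluorophenyl member's reaction run forwards and the 3,5-difluorophenyl member's run backwards.

From B3LYP-D3(BJ)/def2-SVP to ωB97M-V/def2-TZVP, -1.9 kcal/mol is the shift of the 3,5-difluorophenyl member's reaction energy and -1.8 kcal/mol that of the pentafluorophenyl member's; the difference was -1.2 kcal/mol and becomes -1.1 kcal/mol: a change of 0.1 kcal/mol.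

The count for this class covers 196 pairs built from 185 reactions: 0.6 kcal/mol is the median size of a difference's change, 1.6 kcal/mol that of a reaction energy's shift; in eight pairs out of ten the change is 1.2 kcal/mol or less; a lower member is named at B3LYP-D3(BJ)/def2-SVP in 145 pairs; at ωB97M-V/def2-TZVP that member stays lower in 129, gives way in none, and the call is too close in 16; this pair was itself counted for the class.

On a further pair from this class, the difference at ωB97M-V/def2-TZVP can be put equal to the one at B3LYP-D3(BJ)/def2-SVP, a rule that is off by 1.2 kcal/mol or less eight times out of ten; the lower member stays the lower in 129 of 145 pairs that can be ranked; one reaction energy alone shifts by 1.6 kcal/mol in the median, at least double the 0.6 kcal/mol of a difference; the 1.2 kcal/mol reflects how the differences scatter, not how accurate either level is.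

For this pair the rule is off by 0.1 kcal/mol, a miss within the 1.2 kcal/mol that covers eight pairs in ten; the ranking is the same both times: the pentafluorophenyl member lies lower at B3LYP-D3(BJ)/def2-SVP and at ωB97M-V/def2-TZVP.

How often such an estimate holds was counted on some computed cases of the class; for further cases it may hold less often.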